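The bonds to deal with in `FC(F)(F)c1ccc([C@@H:3]2[CH2:2][CH:6]=[N:7]2)cc1>>FC(F)(F)c1ccc(/[CH:3]=[N:7]/[CH:6]=[CH2:2])cc1` are C2-C3, C2-C6, N7-C3 and C6-N7, and all four sit in the ring of the starting material. C2-C3 breaks. C2-C6 rises to a double bond, N7-C3 rises to a double bond, and C6-N7 drops to a single bond. The starting material has one double bond outside the arene and the product has two, and the extra one is paid for by the bond that is cut.

Walk round the ring as drawn. C3 is the benzylic carbon: it carries one hydrogen and the aryl group, and it is bonded to C2 and N7. C2 is the methylene carbon between C3 and C6. C6 is the imine carbon with one hydrogen, double-bonded to N7, and N7 is bonded back to C3. The ring has four members, so this is an azetine with the aryl group on a carbon next to nitrogen. The aryl group carries a trifluoromethyl group para to C3, and no bond in it changes.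

No atom picks up a new neighbour. Cut C2-C3 and the ring unrolls into a chain of the same four atoms, running C3, N7, C6, C2, with the aryl group at the C3 end and a methylene end at C2. The hydrogens stay where they are, so the product is an isomer of the starting material, an open-chain azadiene. Two curly arrows cover the electrons: the pair of C2-C3 moves into C2-C6, and the pi pair of C6-N7 moves into N7-C3. The arrows keep the books and give no timing. C3 is a stereocentre in the starting material and part of a double bond in the product, so that stereochemical information is gone, and the new imine is drawn trans, with the aryl group and the C6 side opposite each other.

How high is the barrier to this opening?

Energies are electronic, at B3LYP-D3(BJ)/def2-SVP; the barrier is counted from the minimum at the reactant end of the path; each number in a solvent rests on single points at the gas-phase geometries and is set against the gas phase; 0.5 kcal/mol or less counts as about the same. The calculation finds a barrier of 26.4 kcal/mol in the gas phase for this ring opening. In acetonitrile the conductor-like model raises the barrier by 0.5 kcal/mol and SMD raises it by 1.4 kcal/mol: the first counts as about the same as in the gas phase. In toluene the conductor-like model raises the barrier by 0.3 kcal/mol and SMD raises it by 1.1 kcal/mol: the first counts as about the same as in the gas phase. In the conductor-like model the barrier comes out about the same in acetonitrile and in toluene: 0.2 kcal/mol apart. By charge is meant the IAO charge. The labelled atoms are the ring atoms as drawn, C2, C3, C6 and N7: C2-C3 breaks, C2-C6 rises to a double bond, N7-C3 rises to a double bond and C6-N7 drops to a single bond. The labelled atoms bear about as much charge, whatever its sign, at the transition state as at the reactant end of the path. Take 100 steps computed alike whose labelled atoms bear about as much charge, signs aside, at the transition state: acetonitrile in the conductor-like model lowers the barrier in 51 of them, leaves it about the same in 33 and raises it in 16; this step is among the 33 with about the same barrier; in SMD acetonitrile raises this step's barrier.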